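`C[Si](C)(C)C[C:8]1=[C:1](C(F)(F)F)[CH2:9][N:5]=[N:7][CH2:6]1>>C[Si](C)(C)C[C:8]([C:1](C(F)(F)F)=[CH2:9])=[CH2:6].[N:5]#[N:7]`

`CC(C)[C:8]1=[C:1](C(F)(F)F)[CH2:9][N:5]=[N:7][CH2:6]1>>CC(C)[C:8]([C:1](C(F)(F)F)=[CH2:9])=[CH2:6].[N:5]#[N:7]`

As drawn, from left to right, either reaction is a retro-Diels-Alder loss of dinitrogen from a 3,6-dihydropyridazine to a diene.

Both reactions start from the same six-membered ring and end the same way. Going round it, the ring runs C8, C1, C9, N5, N7, C6 and back to C8. The two nitrogens are joined by a double bond, C9 and C6 are methylene carbons, each tied to one nitrogen, and C1 and C8 carry the ring's carbon-carbon double bond. C1 bears a trifluoromethyl group in both molecules.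

C9-N5 breaks and C6-N7 breaks; these are the two bonds that hold the nitrogens in the ring. In the same step C9-C1 rises to a double bond, C8-C6 rises to a double bond, and C1-C8 drops to a single bond. N5 and N7 leave as a molecule of dinitrogen, held by a triple bond. The other product is an open-chain diene with four carbons in a row, C9, C1, C8, C6, and methylene ends at C9 and C6.

The one change is the group on C8. In the (trimethylsilyl)methyl member it is a methylene carbon carrying a silicon atom with three methyl groups. In the isopropyl member it is a carbon carrying two methyl groups and one hydrogen. C8 keeps all its neighbours, while its two ring bonds change order. It stands next to C6, one of the two carbons that part from nitrogen. The group's own bonds stay as drawn, and it ends up on the same carbon of the diene.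

A gap is called only where it is larger than 1.0 kcal/mol; one set of geometries, from B3LYP-D3(BJ)/def2-SVP, serves both kinds of energy, and the harmonic frequencies come from there too; the two barriers have the same kind of zero: the reactant at its lowest located minimum; the level and the medium stay the same throughout: B3LYP-D3(BJ)/def2-SVP, in the gas phase; the free energies are for 298.15 K, each molecule taken as an ideal gas at 1 atm.

In electronic energy the calculation gives 13.3 kcal/mol for the (trimethylsilyl)methyl member and 10.7 kcal/mol for the isopropyl member; the isopropyl member's is the lower by 2.6 kcal/mol.

The barriers in free energy are 10.2 kcal/mol for the (trimethylsilyl)methyl member and 9.2 kcal/mol for the isopropyl member; at 1.0 kcal/mol apart the two are too close to call.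

The change from electronic energy to free energy moves the (trimethylsilyl)methyl member's barrier by -3.1 kcal/mol and the isopropyl member's by -1.5 kcal/mol: the gap (the isopropyl member's barrier less the (trimethylsilyl)methyl member's) goes from -2.6 kcal/mol to -1.0 kcal/mol and so moves by 1.6 kcal/mol.

Across 315 counted pairs of 253 reactions in this class, 1.8 kcal/mol is the median size of a barrier's move and 0.4 kcal/mol that of a gap's; eight of ten gaps move by 0.7 kcal/mol or less; among the 144 pairs with a called gap in electronic energy the order is the same in free energy for 120, the other way round for none and too close to call for 24; this pair is one of those counted.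

If a further pair of this class is in question, the gap in free energy is usually found within 0.7 kcal/mol of the gap in electronic energy; a barrier by itself moves by 1.8 kcal/mol in the median, at least twice as far as a gap (0.4 kcal/mol); the 0.7 kcal/mol comes from the spread of the gaps' moves and says nothing of the error of the harmonic treatment.

With 1.6 kcal/mol, the move of this pair's gap lies beyond the allowance of 0.7 kcal/mol; and the order that is called in electronic energy cannot be called in free energy.

How often such an estimate holds was counted on some computed cases of the class; for further cases it may hold less often.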